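Question: how high is the barrier of the step `COC(OC)[c:7]1[n:2][n:1][cH:10][n:3][n:6]1.[CH:11]#[CH:8]>>COC(OC)[C@@:7]12[N:2]=[N:1][C@@H:10]([N:3]=[N:6]1)[CH:8]=[CH:11]2`, and what does its transition state look like?

The forecaster reasoned that acetylene would be a poor partner for this ring of four nitrogens and two carbons. It reasoned that the ring would react through a low empty orbital and that acetylene had no donor group. It judged the filled orbital of acetylene to lie low and the triple bond to be short and stiff. The orbital match should therefore be weak, and the barrier should be high. The forecaster reasoned that bringing two molecules together would cost translational and rotational freedom, and that this loss would add to the electronic barrier in free energy. A weak interaction should leave both forming bonds long at the transition state. The forecaster pictured an early transition state in which the ring had hardly puckered and the acetylene had bent only slightly. The two forming bonds should also differ in length. The forecaster reasoned that C7 carried the dimethoxymethyl group and that C10 carried only hydrogen. C10-C8 should therefore be the shorter bond, and C7-C11 should be the longer.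

The step drawn here, read from left to right, is a Diels-Alder reaction of an azine with an alkyne. Partner A is `COC(OC)[c:7]1[n:2][n:1][cH:10][n:3][n:6]1`, which bears N1, N2, N3, N6, C7 and C10, and partner B is `[CH:11]#[CH:8]`, which bears C8 and C11.

The ring of partner A is six-membered and runs C7, N2, N1, C10, N3, N6, with the dimethoxymethyl group on C7 and a hydrogen on C10. In the drawn product C7-C11 and C10-C8 are the two new bonds, so C7 and C10 become bridgeheads joined by three two-atom bridges: N2 and N1, N6 and N3, C11 and C8. Within the ring, C7-N2, C7-N6, N1-C10 and N3-C10 each drop to a single bond, while N2-N1 and N6-N3 each rise to a double bond. The triple bond C11-C8 becomes a double bond.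

What follows is free energy (harmonic, 1 atm) at PBE0-D3(BJ)/def2-TZVP on geometries from B3LYP-D3(BJ)/def2-SVP in the gas phase, with each barrier counted from the separated molecules, wherever nothing else is named. The step as a whole carries a reaction energy of -34.5 kcal/mol in free energy (harmonic, 1 atm) between the separate, relaxed molecules of the two sides at PBE0-D3(BJ)/def2-TZVP//B3LYP-D3(BJ)/def2-SVP in the gas phase. The climb itself comes out as a barrier of 10.6 kcal/mol in electronic energy above the separated molecules at B3LYP-D3(BJ)/def2-SVP in the gas phase. The barrier in free energy (harmonic, 1 atm) above the separated molecules in the gas phase, always with the saddle point and the minima on both sides as optimised at B3LYP-D3(BJ)/def2-SVP, comes to 23.3 kcal/mol at B3LYP-D3(BJ)/def2-SVP, 23.1 kcal/mol at M06-2X/6-31G(d), 27.8 kcal/mol at ωB97M-V/def2-TZVP, 30.3 kcal/mol at ωB97X-D/def2-TZVP and 22.8 kcal/mol at PBE0-D3(BJ)/def2-TZVP. The blind forecast of 37.0 kcal/mol for the barrier in free energy (harmonic, 1 atm) above the separated molecules at PBE0-D3(BJ)/def2-TZVP//B3LYP-D3(BJ)/def2-SVP in the gas phase proved 14.2 kcal/mol too high.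

What do the frontier orbitals say about the two partners? Between them, the gap from the HOMO of partner B to the LUMO of partner A at B3LYP-D3(BJ)/def2-SVP, 4.9 eV, is smaller than the gap from the HOMO of partner A to the LUMO of partner B at B3LYP-D3(BJ)/def2-SVP, 7.6 eV. How much does each partner pay to reach the transition state? Each one pays in distortion, and the electronic distortion energy of partner B at B3LYP-D3(BJ)/def2-SVP in the gas phase, 7.9 kcal/mol, is smaller than that of partner A, 19.8 kcal/mol. Set against that cost stands an electronic interaction energy of -17.2 kcal/mol between the two distorted partners at the transition state at B3LYP-D3(BJ)/def2-SVP in the gas phase.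

Where do the forming bonds stand? For scale, the path ends with a C7-C11 distance of 1.49 Å at the product end of the path and a C10-C8 distance of 1.49 Å. The optimised transition state has a C7-C11 distance of 2.20 Å at the transition state. The forecast of 2.32 Å for C7-C11 proved 0.12 Å too long, which counts as a hit. On the opposite side of the ring, the same structure has a C10-C8 distance of 2.15 Å. The forecast of 2.20 Å for C10-C8 proved 0.05 Å too long, which counts as a hit.

The electrons come next. Charges are IAO charges and bond orders are Wiberg bond orders in the IAO basis, at B3LYP-D3(BJ)/def2-SVP. Partner B has given up 0.08 e of charge at the transition state, and partner A has taken up 0.08 e of charge at the transition state. Around the ring, the transition state holds a C7-N2 bond order of 1.25 at the transition state beside an N2-N1 bond order of 1.60. Between the two carbons of partner B, the transition state has a C11-C8 bond order of 2.55.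

How far has the step come at this point? The bond order of C7-C11 at the transition state, 0.31, and that of C10-C8, 0.34, are about the same. At the transition state, C10-C8 and C7-C11 are about equally far along. The two new bonds show a synchronicity of 0.96 at the transition state, and the two forming bonds have made 31% of their change in bond order on average at the transition state. The path runs in one stage. The blind forecast that the transition state would be early holds: this is an early transition state.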